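`CC1(C2CCC2)C[C:2](=[O+:7][O-:1])C1`

Student: I see a four-membered ring with a carbon carrying a chain of two oxygens. How does that chain become a ring, and what happens along the path?

Tutor: Start with the bonds that have to be made and broken. C2-O1 forms, and it is the one new bond in the drawing. No bond is drawn as breaking outright: C2-O7 drops to a single bond, and the two oxygens stay joined to each other on both sides. Here is the reaction as drawn, with the reacting atoms labelled: `CC1(C2CCC2)C[C:2](=[O+:7][O-:1])C1>>CC1(C2CCC2)C[C:2]2(C1)[O:7][O:1]2`. The step drawn here, read from left to right, is a closure of a carbonyl oxide to a dioxirane.

Now read the left side atom by atom. C2 is a member of a four-membered carbon ring, and the ring carbon opposite it bears a methyl group and a cyclobutyl group. Two methylene groups link those two ring carbons. C2 carries O7 by a double bond. O7 bears the formal positive charge, and O1, bound to O7 alone, bears the formal negative charge. On the right side both formal charges are gone, and O1 and O7 are each bound to C2 and to one another, so a ring closes. The new ring is three-membered, the old four-membered ring remains, and the two rings share one carbon. The methyl group and the cyclobutyl group are drawn alike on both sides.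

That leaves the path itself to walk, and two conventions come with it. The setting, unless another is named: electronic energy, B3LYP-D3(BJ)/def2-SVP, the gas phase, with a barrier measured from the minimum at the reactant end of the path. The bond orders are of Wiberg's kind, in the IAO basis and the charges are IAO charges.

Take the pair C2 and O1, the atoms that have to bond. 4% of the way along the stretch of the path in which the bonds change, the electronic energy at B3LYP-D3(BJ)/def2-SVP in the gas phase lies 20.3 kcal/mol above the minimum at the reactant end of the path; C2-O1 measures 2.01 Å (bond order 0.34).

Where does the transition state lie? The transition state is reached at 6% of the stretch of the path in which the bonds change.

How high is the barrier? The calculation finds a barrier that comes to 20.3 kcal/mol above the minimum at the reactant end of the path, in electronic energy at B3LYP-D3(BJ)/def2-SVP in the gas phase, beside a barrier that comes to 18.0 kcal/mol above the minimum at the reactant end of the path, in electronic energy at ωB97M-V/def2-TZVP//B3LYP-D3(BJ)/def2-SVP in the gas phase.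

How far has the bond change come at the transition state? Judged by how far the bond change has come at the transition state, 11% (under 40% early, over 60% late), the transition state is early; the per cent of the stretch says where it lies on the way, which is another measure. The path runs in one stage.

At what place on the stretch has C2-O1 gone halfway? C2-O1 is half changed at 40% of the stretch of the path in which the bonds change.

Now turn back to C2-O1, the bond that closes the new ring. 97% of the way along the stretch of the path in which the bonds change, the electronic energy at B3LYP-D3(BJ)/def2-SVP in the gas phase lies 8.7 kcal/mol below the minimum at the reactant end of the path; C2-O1 measures 1.47 Å (bond order 0.89).

Mind you, the point at 97% of that stretch is not the path's end: its energy stands 12.6 kcal/mol above the minimum at the product end of the path. The calculation gives a reaction energy that comes to -21.3 kcal/mol between the minima at the two ends of the path, in electronic energy at B3LYP-D3(BJ)/def2-SVP in the gas phase.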